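`C[CH:3]=[O:4].C[N:5](C)[C:1](=O)O`

N5-C3 and C1-O4 have to form and N5-C1 has to break in `C[CH:3]=[O:4].C[N:5](C)[C:1](=O)O>>C[CH:3]([O:4][C:1](=O)O)[N:5](C)C`. A class means here the same pattern of bonds that form, break or change their order, between the same elements; its members are steps of two public data sets, computed anew.

What are the two molecules? The one on the left is acetaldehyde: its carbonyl carbon C3 carries a methyl group and a hydrogen and is doubly bonded to O4. The partner is dimethylcarbamic acid: N5 carries two methyl groups and is bonded to C1, and C1 carries a doubly bonded oxygen and a hydroxyl group. Both molecules are neutral as drawn, and neither contains a ring.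

What happens at each reacting atom? N5 gives up C1 and takes C3 as its new partner, keeping both of its methyl groups. O4 stays on C3 and takes up C1 as a second partner. C3-O4 drops to a single bond. The doubly bonded oxygen and the hydroxyl group remain on C1, and the hydrogen of that hydroxyl group stays in its place.

Which atoms make up the ring at the saddle point? The reacting atoms N5, C3, O4 and C1 form a ring of four atoms there, in that sequence around the ring.

What is new in the product? C3 now bears four single bonds, to its methyl group, its hydrogen, N5 and O4. O4 bridges C3 and C1, and C1 is now the carbon of a hydrogen carbonate group. N5 now bears C3 and its two methyl groups, as the nitrogen of a dimethylamino group.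

Barriers from the separated molecules, in electronic energy, in the gas phase, on geometries optimised at B3LYP-D3(BJ)/def2-SVP. 42.4 kcal/mol at B3LYP/def2-SVP, 34.9 kcal/mol at B3LYP-D3(BJ)/def2-SVP: this step's barrier moves by -7.5 kcal/mol between the two. For that change the class's median is -5.4 kcal/mol over 121 steps computed alike; eight of ten lie between -7.3 kcal/mol and -4.1 kcal/mol; this step lies under the lower end of that span. For a next step of this class computed alike: add the class's median to the barrier at B3LYP/def2-SVP and allow for 1.9 kcal/mol: in eight of ten or more of these steps the sum lay that near the barrier at B3LYP-D3(BJ)/def2-SVP. On this step itself 42.4 kcal/mol with the median added gives 37.0 kcal/mol, 2.1 kcal/mol from the 34.9 kcal/mol at B3LYP-D3(BJ)/def2-SVP: outside that allowance; without the median added the miss is 7.5 kcal/mol; this step is itself among the 121 steps counted.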